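`C[CH3:6].C[C@H:7]1N[C@@H](N)C[O:9]1`

Four bonds to deal with. C7-C6 forms and O9-H6 forms. C6-H6 breaks and C7-O9 breaks. That is my whole list.

Now I place the atoms. In ethane, `C[CH3:6]`, C6 is a methyl end and H6 is a hydrogen on it. In the other molecule, `C[C@H:7]1N[C@@H](N)C[O:9]1`, C7 is a ring carbon that bears a methyl group and is joined to both the ring nitrogen and the ring oxygen O9. That ring has five members as drawn. When the carbon-oxygen link at C7 is given up, the ring opens. C7 takes the ethyl carbon, O9 takes the hydrogen, and I arrive at the open chain `C[CH2:6][CH:7](C)NC(N)C[OH:9]`, an alcohol end at O9 and a new carbon branch at C7.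

I trace the reacting atoms at the saddle point: C6, H6, O9, C7. They close a ring of four atoms.

The geometry was found at B3LYP-D3(BJ)/def2-SVP. The other two levels are single points on the structures optimised there.

What do I want to know? How high is the barrier at the geometry's own level? What does each of the other two levels give for it? How large is each shift?

I fix the convention: energies are given in electronic energy at B3LYP-D3(BJ)/def2-SVP in the gas phase, unless something else is named, and a barrier is counted from the separated molecules.

In the calculation, the barrier in electronic energy above the separated molecules in the gas phase, always with the saddle point and the minima on both sides as optimised at B3LYP-D3(BJ)/def2-SVP, comes to 61.1 kcal/mol at B3LYP-D3(BJ)/def2-SVP, 68.8 kcal/mol at M06-2X/def2-TZVP and 69.5 kcal/mol at ωB97M-V/def2-TZVP.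

Now the shifts, in the same order of levels. For the M06-2X single points, in electronic energy in the gas phase, the change from B3LYP-D3(BJ)/def2-SVP to M06-2X/def2-TZVP//B3LYP-D3(BJ)/def2-SVP raises the barrier, counted from the separated molecules, by 7.7 kcal/mol. For the remaining level, in electronic energy in the gas phase, the change from B3LYP-D3(BJ)/def2-SVP to ωB97M-V/def2-TZVP//B3LYP-D3(BJ)/def2-SVP raises the barrier, counted from the separated molecules, by 8.4 kcal/mol.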